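The ring of atoms in which the bonds change is read from the drawn reaction `CO[B:9](OC)[CH2:3]/[CH:6]=[CH:2]\C.FC(F)[CH:4]=[O:5]>>CO[B:9](OC)[O:5][C@H:4](C(F)F)[C@H:2](C)[CH:6]=[CH2:3]`: at the saddle point it has six atoms, B9, O5, C4, C2, C6 and C3, in a boat shape. The step drawn here, read from left to right, is an allylboration of an aldehyde. The boron compound has B9 bonded to two methoxy groups and to the methylene carbon C3. C3 is bonded to C6, C6 is double-bonded to C2, and C2 carries a methyl group, drawn cis to C3 across that double bond. The aldehyde has C4 double-bonded to O5, and C4 carries a hydrogen and a difluoromethyl group. Two bonds form: C2-C4 links the two molecules through carbon, and B9-O5 links them through boron and oxygen. C3-B9 breaks. In the same step, C6-C3 rises to a double bond, while C2-C6 and O5-C4 each drop to a single bond. In the product, B9 bears three oxygen atoms, O5 among them. C4 bears O5, C2, a hydrogen and the difluoromethyl group, and C2 bears C4, a hydrogen, the methyl group and a terminal vinyl group made up of C6 and C3. In this class two molecules meet at the saddle point; level, geometries and harmonic frequencies: B3LYP-D3(BJ)/def2-SVP; ideal gases, 298.15 K, 1 atm each; barriers count from the separated molecules. The Gibbs free energy of activation is the electronic barrier plus the changes in zero-point energy and thermal enthalpy, plus the entropy term, which is minus the temperature times the change in entropy. The electronic barrier of this step, 2.8 kcal/mol, becomes 21.0 kcal/mol in free energy: the correction amounts to +18.2 kcal/mol. At the saddle point the two partners travel and tumble as one body; the free motion that is lost shows in the entropy term, +17.6 kcal/mol by itself. 56 of this class's steps give a median correction of +17.2 kcal/mol; their middle four fifths span +16.3 kcal/mol to +18.2 kcal/mol; the step told here lies at the upper end of that range. To estimate a further step of this class, add 17.2 kcal/mol to its electronic barrier and expect to be within 1.0 kcal/mol, as for at least four in five counted steps. Checked on this step itself: 20.0 kcal/mol from the rule, 21.0 kcal/mol from the calculation, a distance of 1.0 kcal/mol, inside the margin. On the same geometries the more reliable ωB97M-V/def2-TZVP gives this step an electronic barrier of 10.8 kcal/mol.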